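`COC(=O)C[C:6]#[N+:3][S-:5].CO/[CH:1]=[CH:4]/C`

C6 carries a methylene group, and that methylene carries the methyl ester group. C6 is also the carbon end of a chain of three atoms: it is triply bonded to N3, which bears a formal positive charge, and N3 is bonded to S5, which bears a formal negative charge. On the other molecule, C1 bears the methoxy group and C4 bears the methyl group, and C1 and C4 are joined by a double bond. Each of these two carbons also carries one hydrogen. The reaction as drawn is `COC(=O)C[C:6]#[N+:3][S-:5].CO/[CH:1]=[CH:4]/C>>COC(=O)C[C:6]1=[N:3][S:5][C@H:1](OC)[C@H:4]1C`. The step drawn here, read from left to right, is a 1,3-dipolar cycloaddition of a nitrile sulfide to an alkene.

Two bonds form: C6-C4 and S5-C1. C4 is the carbon that must meet C6, and C1 the carbon that must meet S5. The product holds a five-membered ring. That ring runs from C6 to N3, on to S5, on to C1, on to C4 and back to C6. C4-C1 drops to a single bond, and C6-N3 is drawn triple on the left and double on the right. The drawn product has neither formal charge left, the ester group stays outside the ring on its methylene, and the methoxy group and the methyl group end up on neighbouring ring carbons, C1 and C4, each now a stereocentre.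

The structures leave open how the two new bonds share the path and what the climb costs in energy. The level is B3LYP-D3(BJ)/def2-SVP in the gas phase and the energies are given in electronic energy, unless something else is named; a barrier is counted from the complex of the two partners. Bond orders are Wiberg bond orders in the IAO basis. Two pairs of atoms are the ones to watch along the path: C6 with C4, and S5 with C1. At 2% of the stretch of the path in which the bonds change the electronic energy at B3LYP-D3(BJ)/def2-SVP in the gas phase is 9.6 kcal/mol above the complex of the two partners, with C6-C4 at 2.60 Å (bond order 0.06), S5-C1 at 3.20 Å (0.05).

Where does the transition state lie? The transition state comes at 22% of the stretch of the path in which the bonds change. Judged by how far the bond changes have come, the transition state is early.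

How high does it stand? The calculation gives a barrier of 12.8 kcal/mol in electronic energy above the complex of the two partners at B3LYP-D3(BJ)/def2-SVP in the gas phase. Beside it stands a barrier of 16.6 kcal/mol in electronic energy above the complex of the two partners at ωB97M-V/def2-TZVP//B3LYP-D3(BJ)/def2-SVP in the gas phase.

Do C6-C4 and S5-C1 change together, or one after the other? Along the path C6-C4 changes before S5-C1. Along the path the bonds change in one stage. C6-C4 reaches half of its change at 33% of the stretch of the path in which the bonds change, and S5-C1 reaches half of its change at 51% of that stretch.

How far have C6-C4 and S5-C1 come near the close of the stretch? At 98% of the stretch of the path in which the bonds change the electronic energy at B3LYP-D3(BJ)/def2-SVP in the gas phase is 28.2 kcal/mol below the complex of the two partners, with C6-C4 at 1.53 Å (bond order 0.97), S5-C1 at 2.09 Å (0.83). The point at 98% of that stretch is not the path's end: its energy stands 6.0 kcal/mol above the minimum at the product end of the path. The step as a whole has a reaction energy of -34.2 kcal/mol in electronic energy between the minima at the two ends of the path at B3LYP-D3(BJ)/def2-SVP in the gas phase. On the same geometries the more reliable ωB97M-V/def2-TZVP gives this step a reaction energy of -44.0 kcal/mol.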